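The question is which bonds change in the step `c1ccc([C:6](=[O:5])[SiH3:3])cc1>>c1ccc([C:6][O:5][SiH3:3])cc1`, and what barrier the calculation gives it. In the reactant C6 bears three partners: a phenyl ring, O5 through a double bond, and a silyl group, whose silicon Si3 carries three hydrogens. As drawn, from left to right, this step is a 1,2-shift of silicon from carbon to oxygen in an acylsilane. The Si3-C6 bond breaks and the new Si3-O5 bond forms, so silicon passes from C6 to O5. C6-O5 drops to a single bond. The product is a carbene bearing a silyloxy group: O5 links Si3 to C6, and C6, bonded only to O5 and the phenyl ring, is a carbon with two neighbours and no hydrogen. Neither structure has a formal charge. The structures are the gas-phase ones throughout, and a solvent model is laid on them in single-point calculations; every barrier is taken from the reactant at its lowest located minimum; barriers are told in electronic energy, at B3LYP-D3(BJ)/def2-SVP. This step has a barrier of 35.0 kcal/mol in the gas phase and one of 35.8 kcal/mol in a conductor-like polarizable continuum model of acetonitrile; the shift with the change of medium is +0.8 kcal/mol. Looking at all 105 counted steps of this class, the shifts centre on a median of +1.0 kcal/mol, with eight of ten inside +0.2 kcal/mol to +1.7 kcal/mol; this step is one of the counted; it lies within that span. Where a further step of this class comes in, the estimate of the barrier in the conductor-like model of acetonitrile is the value in the gas phase plus 1.0 kcal/mol, plus or minus 0.8 kcal/mol, the span's greatest distance from the median; the margin takes up the spread of the shift: how near a continuum model comes to a real solvent is another matter; the margin of this class is larger than half of its median shift (0.8 kcal/mol against 1.0 kcal/mol): in eight of ten counted steps the barrier shifts the same way, by +0.2 kcal/mol at one end and +1.7 kcal/mol at the other, so the class gives the direction and not the size. With this step's own numbers the rule reads 35.0 kcal/mol plus 1.0 kcal/mol, or 36.0 kcal/mol; in the conductor-like model of acetonitrile the calculation finds 35.8 kcal/mol; the gap, 0.2 kcal/mol, lies inside the margin; the barrier in the gas phase, left as it is, lies 0.8 kcal/mol from the value computed in the conductor-like model of acetonitrile.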